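Here is the step, with the bonds that form and break listed right behind it: `[CoH:6]<-1(<-[P:2](C)(C)C)(<-[C-:1]#[O+])(<-[C-]#[O+])<-[CH2:5]=[CH:3]1[C@H](C#CC#CC/C=C\CCCC=C)O>>[Co:6](<-[C-]#[O+])([C@H:3]([C@@H](O)C#CC#CC/C=C\CCCC=C)[CH3:5])(<-[P:2](C)(C)C)<-[C-:1]#[O+]`. C5-H6 forms, and Co6-H6 and Co6-C5 pass into an agostic contact. What happens here is a hydride shift from cobalt to the end carbon of a bound alkene. Now to read the metal. The ligands of Co6 at the start include trimethylphosphine and two carbon monoxide ligands. Besides those, Co6 holds H6 and the alkene C3-C5 side-on. C5 is the terminal methylene carbon. C3 carries the alcohol carbon, with its hydroxyl group and a long tail bearing a diyne and further alkenes. H6 travels from Co6 to C5, and C3 stays on the metal. Behind energies and structures stands OrbMol v2 (a neural network potential); OrbMol v2 imitates ωB97M-V/def2-TZVPD, and a small network taught at that level on similar steps corrected geometries and energies alike. Now for what the drawing leaves open. Does the alkene need to turn before H6 can move? At the start the alkene is already lined up with the bond from Co6 to H6. Does the phosphine change its place on the metal along the way? On Co6, P2 starts opposite H6, and at the end it still stands opposite H6. Does the metal let go of the new bond at the end? At the end H6 and C5 are held by Co6 in an agostic contact that is not drawn. Which spin state applies? All three points were calculated with paired spins, as a singlet. On to the shape, and first, how far apart are H6 and C5 at the top of the climb? C5-H6 is 1.67 Å at the transition state and 1.21 Å in the second minimum. Co6-H6 is 1.47 Å in the first minimum, 1.49 Å in the transition state and 1.64 Å in the second minimum. Does C5 leave the metal along the way? At the saddle point Co6-C5 is 2.11 Å; it is 2.15 Å in the first minimum and 2.13 Å in the second minimum. At the transition state the angle Co6-H6-C5 comes to 84°. What happens to the former alkene? C3-C5 runs from 1.37 Å in the first minimum to 1.40 Å in the transition structure and to 1.48 Å in the second minimum. Co6-C3 is 2.08 Å at the saddle point and 1.97 Å in the second minimum. And the other ligands? Co6-P2 is 2.18 Å in the first minimum, 2.16 Å in the transition state and 2.13 Å in the second minimum. Co6-C1 is 1.76 Å in the first minimum, 1.78 Å at the saddle point and 1.82 Å in the second minimum. Last come the energies. Barriers count from the starting form, in gas-phase electronic energy. The hydride shift crosses a 1.2 kcal/mol barrier. One starting conformer lies behind the barrier. The second minimum then faces a barrier of 4.9 kcal/mol for the way back. The step ends 3.7 kcal/mol below its start. In one direction, forward or back, the barrier is near the error of the method. Electronic energies hold no zero-point energy, and a hydrogen moves in this step. Two notes for the bookkeeping page go at the bottom. Forms with the ligands rearranged were not computed. No other reactive group of the molecule was examined.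

The calculation did not choose which carbon ends on cobalt; the drawing set it.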